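Looking at the two drawn molecules, the forecaster thought at once of a double hydrogen transfer around a closed loop. Let us retell that reasoning at the board before we look at anything else.

We draw the pair and name them: partner A is `N[NH:4][NH2:8]`, which bears H4, N4, H8 and N8, and partner B is `[CH2:7]=[CH:5]C`, which bears C5 and C7. Reading the structures, two hydrogens leave the nitrogens and go to the alkene carbons. N4-H4 breaks and N8-H8 breaks. C5-H4 forms and C7-H8 forms. The reacting atoms form a ring of six at the transition state, and on the product side we have `CCC` next to `[H]/N=N/N`.

On the barrier, the forecaster reasoned that the new nitrogen-nitrogen double bond and the saturation of the alkene would make the step exothermic. It reasoned that the nitrogen-hydrogen bonds of a chain of three nitrogens should be comparatively easy to break, so the barrier should be neither trivial nor prohibitive. The forecaster thought of the range usual for pericyclic hydrogen transfers to unactivated alkenes, and its guessed value would sit in that range.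

On the look of the saddle point, the forecaster reasoned that the cyclic array would couple all the changes. It expected the breaking nitrogen-hydrogen bonds to be stretched noticeably, while the forming carbon-hydrogen bonds should still be beyond their final length. The forecaster concluded that the transition state would be central.

Now we turn to the calculation, geometry before energy. At the saddle point it gives C5-H4 at 1.36 Å and C7-H8 at 1.50 Å and N4-H4 at 1.30 Å and N8-H8 at 1.20 Å at the transition state. For reference on the nitrogen side, the starting point shows an N4-H4 distance of 1.02 Å at the reactant end of the path, and the end point on the carbon side shows a C5-H4 distance of 1.10 Å at the product end of the path.

How far have the bonds come? A word on terms: by bond order is meant the Wiberg bond order in the IAO basis, by charge the IAO charge. With that settled, the four forming and breaking bonds have made 41% of their change in bond order on average at the transition state. As for the shape of the route, the path has a single stage.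

Then the energy, and again we fix the convention: energies are given in electronic energy at B3LYP-D3(BJ)/def2-SVP in the gas phase, unless something else is named, and a barrier is counted from the separated molecules. We split the climb into what each molecule pays to be bent and what the two get back from each other, and the calculation finds that the 42.6 kcal/mol of electronic energy to distort partner A, the 16.1 kcal/mol of electronic energy to distort partner B and the electronic interaction energy of -37.2 kcal/mol between them add up to the barrier of 21.5 kcal/mol in electronic energy above the separated molecules at B3LYP-D3(BJ)/def2-SVP in the gas phase. Across the whole step it gives a reaction energy of -26.7 kcal/mol in electronic energy between the separate, relaxed molecules of the two sides at B3LYP-D3(BJ)/def2-SVP in the gas phase.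

That leaves the items on the board, one at a time. On the height of the climb: the blind forecast of 26.0 kcal/mol for the barrier in electronic energy above the separated molecules at B3LYP-D3(BJ)/def2-SVP in the gas phase came out 4.5 kcal/mol too high. On the position of the saddle point: the blind forecast that the transition state would be central holds: this is a central transition state. On the carbon-hydrogen contact at the methyl-bearing carbon: the blind forecast of 1.50 Å for C5-H4 at the transition state came out 0.14 Å too long, which counts as a hit. On the nitrogen-hydrogen bond at the amino-bearing nitrogen: the forecast of 1.22 Å for N4-H4 came out 0.08 Å too short, which counts as a hit. On the same geometries the more reliable ωB97M-V/def2-TZVP puts this step's barrier about 10 kcal/mol higher than B3LYP-D3(BJ)/def2-SVP does, which would make it about 32 kcal/mol.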